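`C/[N:2]=[CH:7]/[CH:5]=[C:3](/c1ccc(C(F)(F)F)cc1)[CH3:8]`

You have to make H8-N2 and break H8-C8 in this reaction: `C/[N:2]=[CH:7]/[CH:5]=[C:3](/c1ccc(C(F)(F)F)cc1)[CH3:8]>>C[NH:2]/[CH:7]=[CH:5]\[C:3](c1ccc(C(F)(F)F)cc1)=[CH2:8]`. The step drawn here, read from left to right, is a [1,5] sigmatropic shift of hydrogen from a methyl group, cis to the imine carbon and facing the lone pair of nitrogen, to the nitrogen of a 1-azadiene, giving a dienamine.

What do you have on the left? Walk along the chain of `C/[N:2]=[CH:7]/[CH:5]=[C:3](\[CH3:8])c1ccc(C(F)(F)F)cc1` from the nitrogen end. N2 carries a methyl group of its own, bears no hydrogen, and is double-bonded to C7. C7 bears one hydrogen and is joined by a single bond to C5. C5 also bears one hydrogen and is double-bonded to C3. C3 is the branching point: it carries a phenyl ring with a trifluoromethyl group in the para position, and it carries C8, the methyl carbon with its three hydrogens. H8 is one of those three.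

How far does H8 have to go? Count along the chain: C8, C3, C5, C7 and N2 make five atoms, and H8 passes from one end of that chain to the other. H8-C8 breaks and H8-N2 forms.

What happens to the bonds between those two ends? C7-N2 drops to a single bond, and C3-C5 drops to a single bond. C5-C7 rises to a double bond, and C8-C3 rises to a double bond.

What is new on the right, in `[CH2:8]=[C:3](/[CH:5]=[CH:7]\[NH:2]C)c1ccc(C(F)(F)F)cc1`? N2 bears the former H8, and C8 has become a methylene end on C3.

Geometries from B3LYP-D3(BJ)/def2-SVP; on them electronic energies in the gas phase, barriers from the reactant at its lowest located minimum. At B3LYP/def2-SVP this step's barrier is 25.0 kcal/mol, at B3LYP-D3(BJ)/def2-SVP 24.4 kcal/mol: a move by -0.6 kcal/mol. The median move among 193 steps of its class computed alike is -0.7 kcal/mol; eight of ten of those steps lie between -1.4 kcal/mol and -0.4 kcal/mol: this step lies inside that span. For a next step of this class computed alike, add the class's median to its barrier at B3LYP/def2-SVP and allow 0.7 kcal/mol either way for the barrier at B3LYP-D3(BJ)/def2-SVP: the sum lay that near in eight of ten or more of the steps counted. Before anything is added, this step's two barriers stand 0.6 kcal/mol apart; the sum with the median is 24.3 kcal/mol, 0.1 kcal/mol the distance left: within the allowance. This step belongs to the 193 steps counted.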